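How high is the climb when a ring carbon radical bonds to the terminal carbon of methyl acrylate?

The step as drawn is `n1cnc(c2c1[nH]cn2)N1CCC2(CC1)NC[CH:8]CC2.O(C)C([CH:3]=[CH2:5])=O>>n1cnc2[nH]cnc2c1N1CCC2(CC[C@H:8]([CH2:5][CH:3]C(OC)=O)CN2)CC1`.

The step is an addition of a carbon radical to an alkene that bears an acceptor group.

What do the structures settle, before any calculation? The substrate holds two six-membered saturated rings that share one carbon. C8 is the radical carbon in the ring with the secondary amine. Both of its ring neighbours are methylene groups, and one of these is bonded to the amine nitrogen. In the methyl acrylate, C5 is the methylene end of the alkene, and C3 bears the ester group. One bond forms, C8-C5, and none breaks. C5-C3 becomes a single bond. In the product as drawn, the radical carbon is C3.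

The drawings leave the geometry of the transition state open, and a comparison needs a reference. What is the alkene bond like in the reactants? The methyl acrylate shows C5-C3 of length 1.33 Å at the start of the path. How far apart are C8 and C5 in the transition structure, and what has become of C5-C3 there? The calculation places C8-C5 at 2.32 Å at the saddle point, beside C5-C3 at 1.35 Å at the transition state. And on the product side of that saddle point? The two bonds appear as C8-C5 at 1.55 Å in the path's last minimum and C5-C3 at 1.48 Å in the path's last minimum.

Lengths give no energy, so a convention has to be named: gas-phase electronic energy is meant, measured from the partners' complex. Both geometries and energies rest on a neural network potential named OrbMol v2.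

How high is the climb, then? The answer is a 3.4 kcal/mol barrier. And where does the step finish? The calculation yields a reaction energy that comes to -25.8 kcal/mol from the first minimum to the last. A single arrangement and conformer of the partners was followed, and a lower one may exist. The potential approximates ωB97M-V/def2-TZVPD.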